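Which bonds change in the step `C#[C:9][CH2:2][CH:7](O)[C:3](C)=O>>O[CH:7]=[CH2:2].C#[C:9][C:3](C)=O`, and what correction does its barrier carry? In `C#[C:9][CH2:2][CH:7](O)[C:3](C)=O` the reacting atoms stand in the chain C9, C2, C7, C3: C9 is the inner carbon of a terminal alkyne, C2 is a methylene group, C7 bears a hydroxyl group and one hydrogen, and C3 is a ketone carbon that also bears a methyl group. The steps classed with this one are steps that start from one molecule, taken from two public data sets and computed anew; they share one pattern of bonds with it: a carbon-carbon bond forms, two carbon-carbon bonds break and a carbon-carbon single bond becomes a double bond. Of a structure only the changing bonds, and which of them have an atom in common, decide on membership; 10 non-hydrogen atoms is the largest member's size. The reactant is a hydroxy ketone with a terminal alkyne at the end of its side chain. The carbon-carbon bond that forms is C3-C9, between the ketone carbon and the alkyne carbon. The two bonds that break are C7-C3, between the hydroxyl-bearing carbon and the ketone carbon, and C2-C9, between the methylene group and the alkyne carbon. At the saddle point C2, C7, C3 and C9 form a ring of four atoms. C7-C2 rises to a double bond, and this new double bond makes the enol `O[CH:7]=[CH2:2]`. The new bond C3-C9 makes the second product, `C#[C:9][C:3](C)=O`, in which the ketone carbon C3 now bears the alkyne directly. The two barriers are taken from the minimum at the reactant end of the path; one level serves throughout, B3LYP-D3(BJ)/def2-SVP in the gas phase, for geometries and harmonic frequencies too; in this class one molecule passes through the saddle point. To the electronic barrier is added the change in zero-point energy, the energy that a molecule's vibrations keep even at absolute zero. This step's barrier is 84.0 kcal/mol in electronic energy and 81.3 kcal/mol with zero-point energy: a correction of -2.7 kcal/mol. 406 steps of the class are counted: their median correction is -2.8 kcal/mol, and four of five run from -3.8 kcal/mol to -2.0 kcal/mol; this step's correction lies inside that range. An estimate for a further step of the class: its electronic barrier with 2.8 kcal/mol taken off, give or take 1.0 kcal/mol; at least four counted steps in five bear that out. Checked on this step itself: 81.2 kcal/mol from the rule, 81.3 kcal/mol from the calculation, a distance of 0.1 kcal/mol, inside the margin.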